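`C[C@@H:5]1[CH:3]=[C:8](c2ccc(Br)cc2)[CH2:4][C:1]1=[O:6]`

What can be read off the two drawn structures before any number is trusted? Each is a five-membered ring of C1, C5, C3, C8 and C4. The carbonyl carbon C1 is bonded to C5, which bears a methyl group, and to the methylene carbon C4, and the ring's double bond joins C3 and C8. The one group that varies stands on C8: 4-bromophenyl in `C[C@@H:5]1[CH:3]=[C:8](c2ccc(Br)cc2)[CH2:4][C:1]1=[O:6]`, formyl in `C[C@H]1C=C(C=O)CC1=O`.

What has to happen is also plain from the drawing. C5-C1 and C4-C1 break, C1 leaves with O6 as carbon monoxide, C1-O6 rises to a triple bond, C5-C3 and C8-C4 rise to double bonds, and C3-C8 drops to a single bond. C8 keeps all its neighbours. It stands next to C4, an atom that gives up its bond to C1.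

What might a group in that position do? The forecaster reasoned that it would conjugate with the pi system growing in the transition state. The forecaster expected the formyl group to stay in plane and to gain stabilization as the conjugated system lengthened. It expected the 4-bromophenyl ring to twist out of the plane of the diene and to deliver less of its conjugation. The forecaster concluded that the formyl member would have the lower barrier. The forecaster reasoned that the group stood one atom removed from the breaking bonds and that part of its conjugation was already present in the reactant, and it guessed a figure for the gap on those grounds.

What follows is electronic energy at ωB97M-V/def2-TZVP on geometries from B3LYP-D3(BJ)/def2-SVP in the gas phase wherever nothing else is named, with each barrier counted from the reactant at its lowest located minimum. On the order of the two barriers: the blind forecast that the formyl member would have the lower barrier holds: the barrier in electronic energy above the reactant at its lowest located minimum at ωB97M-V/def2-TZVP//B3LYP-D3(BJ)/def2-SVP in the gas phase for the formyl member, 52.9 kcal/mol, is lower than that for the 4-bromophenyl member, 54.8 kcal/mol. The blind forecast of 2.0 kcal/mol for the gap by which the formyl member would lie below the other, both barriers taken in electronic energy above the reactant at its lowest located minimum at ωB97M-V/def2-TZVP//B3LYP-D3(BJ)/def2-SVP in the gas phase, came out 0.1 kcal/mol too large, which counts as a hit. Stated from one member to the other, the barrier in electronic energy above the reactant at its lowest located minimum at ωB97M-V/def2-TZVP//B3LYP-D3(BJ)/def2-SVP in the gas phase of the 4-bromophenyl member lies 1.9 kcal/mol above that of the formyl member.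

That settles the energies, yet what about the saddle points themselves? One convention has to be fixed for that question: bond orders are Wiberg bond orders in the IAO basis and charges are IAO charges, at B3LYP-D3(BJ)/def2-SVP.

Has the group on C8 altered the progress of the two breaking bonds, or the charges at their ends? The two members are about the same in the mean share of their change in bond order that the two breaking bonds have made, the charge on C5 and the charge on C1, all at the transition state.

What of C4, the atom beside the group's own carbon? Here the two members can be set side by side: the charge on C4 at the transition state of the formyl member, -0.25 e, is more positive than that at the transition state of the 4-bromophenyl member, -0.28 e.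

How evenly do the bonds change in each? The synchronicity at the transition state of the 4-bromophenyl member, 0.93, is larger than that at the transition state of the formyl member, 0.79. Which of the two breaking bonds has come further in the formyl member? At the transition state of the formyl member, C4-C1 is less advanced than C5-C1.

Where on the path does the saddle point stand? The transition state is central in both members.

And where does the step end, once the diene and carbon monoxide have separated? The reaction energy in electronic energy between the separate, relaxed molecules of the two sides at ωB97M-V/def2-TZVP//B3LYP-D3(BJ)/def2-SVP in the gas phase for the formyl member, 24.5 kcal/mol, and that for the 4-bromophenyl member, 24.7 kcal/mol, are about the same.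

Does the order of the barriers depend on the method? The barrier in electronic energy above the reactant at its lowest located minimum at B3LYP-D3(BJ)/def2-SVP in the gas phase for the formyl member, 49.6 kcal/mol, is lower than that for the 4-bromophenyl member, 52.9 kcal/mol.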